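Bonds to make and break in `Fc1ccccc1[C:1]#[N+:6][S-:8].CO[CH:7]=[CH2:3]>>CO[C@@H:7]1[S:8][N:6]=[C:1](c2ccccc2F)[CH2:3]1`: C1-C3 and S8-C7 are the two to make, and C1-N6 and C3-C7 are the two that stay bonds at reduced order. The step drawn here, read from left to right, is a 1,3-dipolar cycloaddition of a nitrile sulfide to an alkene.

Nothing breaks outright, and every atom of both reactants ends up in the product.

The nitrile sulfide is `Fc1ccccc1[C:1]#[N+:6][S-:8]`, a chain of three atoms, C1, N6 and S8, with a triple bond between C1 and N6 and a single bond from N6 to S8. The formal charges as drawn are plus on N6 and minus on S8. C1 carries an aryl group, a benzene ring with a fluorine on the ring carbon next to the one attached to C1.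

The alkene is `[CH2:3]=[CH:7]OC`, methyl vinyl ether, drawn with no formal charges. Its double bond runs between C7 and C3. C7 carries a methoxy group and one hydrogen, and C3 is the methylene end, with two hydrogens.

The two ends of the chain pair with the two ends of the alkene. C1-C3 forms at the carbon end of the chain, which puts the aryl-bearing carbon on the methylene end. S8-C7 forms at the sulfur end, which puts sulfur on the carbon with the methoxy group. C1-N6 is triple in the nitrile sulfide and double in the product, and C3-C7 drops to a single bond. N6 gains no bond to the alkene, and its single bond to sulfur is the same on both sides, as are the aryl group and the methoxy group.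

The product, `CO[C@H:7]1[CH2:3][C:1](c2ccccc2F)=[N:6][S:8]1`, has one new feature: a five-membered ring of one sulfur, one nitrogen and three carbons. It is neutral at every atom as drawn. C7 now bears the methoxy group, one hydrogen, S8 and C3, and the product is drawn with one configuration at that carbon.

Counted from the separated molecules; in this class two molecules meet at the saddle point; all at B3LYP-D3(BJ)/def2-SVP, geometries and harmonic frequencies too, as ideal gases at 298.15 K and 1 atm each. From electronic to Gibbs free energy a barrier adds three changes: zero-point energy, thermal enthalpy, and entropy times minus the temperature. In electronic energy 4.4 kcal/mol, in free energy 16.9 kcal/mol: this reaction's correction comes to +12.5 kcal/mol. By itself the entropy term is +12.2 kcal/mol: two molecules that moved freely are one unit at the saddle point, and that motion is now vibration. Four in five of 491 counted reactions of the class show a correction from +12.2 kcal/mol to +14.8 kcal/mol, median +13.3 kcal/mol; here it lies inside that range. What to try on a further reaction of the class: add 13.3 kcal/mol, allow a margin of 1.5 kcal/mol; at least four cases in five stayed inside that. 4.4 kcal/mol plus 13.3 kcal/mol makes 17.7 kcal/mol; computed: 16.9 kcal/mol; the gap, 0.8 kcal/mol, lies inside the margin.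

How often such an estimate holds was counted on some computed cases of the class; for further cases it may hold less often.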